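Let us begin with what sits on the reacting atoms of the two molecules on the board, `COC[C:3](COC)=[S+:6][O-:1]` and `C[C:2]#[CH:9]`. In the left-hand molecule C3 carries two methoxymethyl groups and a double bond to S6. S6 carries O1, and the drawing puts a formal plus charge on S6 and a formal minus charge on O1. The three atoms C3, S6 and O1 make a chain with a carbon at one end and an oxygen at the other. C3 has no hydrogen, and O1 is bonded to S6 alone. In the right-hand molecule a triple bond joins C2 and C9. C2 bears a methyl group and C9 bears a hydrogen.

Each end of the chain can meet each end of the triple bond, and that gives us the fork. On the substituted carbon at oxygen path, C3-C9 and O1-C2 form, as drawn in `COC[C:3](COC)=[S+:6][O-:1].C[C:2]#[CH:9]>>COC[C:3]1(COC)[S:6][O:1][C:2](C)=[CH:9]1`. On the substituted carbon at carbon path, C3-C2 and O1-C9 form, as drawn in `COC[C:3](COC)=[S+:6][O-:1].C[C:2]#[CH:9]>>COC[C:3]1(COC)[S:6][O:1][CH:9]=[C:2]1C`. Each path makes two new bonds and closes a ring of five atoms. On both, C3-S6 drops to a single bond, and the triple bond between C2 and C9 ends as a double bond. The products differ in one place: the ring carbon with the methyl group is bound to O1 in `COC[C:3]1(COC)[CH:9]=[C:2](C)[O:1][S:6]1` and to C3 in `COCC1(COC)SOC=C1C`.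

What might we look for from the structures alone? The forecaster expected that the substituted carbon at oxygen path would have the lower barrier. The forecaster reasoned that C3 would be the encumbered end of the chain and O1 the small one. The forecaster argued that the methyl-bearing C2 at C3 would stack hindrance on hindrance. The forecaster thought that the bare C9 at C3 would leave the methyl end over the unencumbered oxygen. The forecaster reasoned that orbital overlap would pair C3 with C9 and O1 with C2 as well. The forecaster judged that the gap between the two barriers would be clear but not large.

The level is ωB97M-V/def2-TZVP//B3LYP-D3(BJ)/def2-SVP in the gas phase and the energies are given in electronic energy, unless something else is named; a barrier is counted from the separated molecules. The blind forecast that the substituted carbon at oxygen path would have the lower barrier holds: the barrier in electronic energy above the separated molecules at ωB97M-V/def2-TZVP//B3LYP-D3(BJ)/def2-SVP in the gas phase on the substituted carbon at oxygen path, 19.7 kcal/mol, is lower than that on the substituted carbon at carbon path, 23.4 kcal/mol. On the size of the gap, the blind forecast of 2.0 kcal/mol for the gap by which the substituted carbon at oxygen path would lie below the other, both barriers taken in electronic energy above the separated molecules at ωB97M-V/def2-TZVP//B3LYP-D3(BJ)/def2-SVP in the gas phase, came out 1.7 kcal/mol too small, which counts as a hit. The substituted carbon at oxygen path is favoured over the substituted carbon at carbon path, of the paths computed, and the barrier in electronic energy above the separated molecules at ωB97M-V/def2-TZVP//B3LYP-D3(BJ)/def2-SVP in the gas phase of the substituted carbon at oxygen path lies 3.7 kcal/mol below that of the substituted carbon at carbon path.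

Now we walk each path to its saddle point and look at the bonds forming there. Bond orders are Wiberg bond orders in the IAO basis, at B3LYP-D3(BJ)/def2-SVP. The transition state is early in both paths. We read the two new bonds of each path in turn. C3-C9 has covered 37% of the way to its product bond order at the transition state of the substituted carbon at oxygen path, and O1-C2 has covered 22% of the way to its product bond order. C3-C2 has covered 32% of the way to its product bond order at the transition state of the substituted carbon at carbon path, and O1-C9 has covered 29% of the way to its product bond order. At the transition state of the substituted carbon at carbon path, C3-C2 and O1-C9 are about equally far along.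

Taking the pair of forming bonds on each path at once, the mean share of their change in bond order that the two forming bonds have made at the transition state of the substituted carbon at carbon path, 30%, and that at the transition state of the substituted carbon at oxygen path, 30%, are about the same. How evenly does each pair form? Here the synchronicity at the transition state of the substituted carbon at carbon path, 0.96, is larger than that at the transition state of the substituted carbon at oxygen path, 0.76.

For the two ring products, the reaction energy in electronic energy between the separate, relaxed molecules of the two sides at ωB97M-V/def2-TZVP//B3LYP-D3(BJ)/def2-SVP in the gas phase on the substituted carbon at oxygen path, -55.7 kcal/mol, is lower than that on the substituted carbon at carbon path, -51.9 kcal/mol. We close with the barriers once more: the barrier in electronic energy above the separated molecules at B3LYP-D3(BJ)/def2-SVP in the gas phase on the substituted carbon at carbon path, 12.6 kcal/mol, is higher than that on the substituted carbon at oxygen path, 9.3 kcal/mol.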